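`COC(=O)[N-:3][N+:5](C)=[CH2:8].CS[C:2]#[CH:9]`

C8-C9, N3-C2, C8-N5 and C9-C2 are the bonds at issue in `COC(=O)[N-:3][N+:5](C)=[CH2:8].CS[C:2]#[CH:9]>>COC(=O)[N:3]1[N:5](C)[CH2:8][CH:9]=[C:2]1SC`. As drawn, from left to right, this step is a 1,3-dipolar cycloaddition of an azomethine imine to an alkyne. The molecule on the left of the drawing is an open chain with a formal charge on each nitrogen: N3 carries the negative charge, and N5 carries the positive charge and a methyl group. C8 is a methylene end, joined to N5 by a double bond. The other reactant is a terminal alkyne, with a triple bond between C2 and C9. On the product side, two bonds form, C8-C9 and N3-C2. No bond breaks outright: C8-N5 drops to a single bond, and C9-C2 drops to a double bond. The product is a neutral molecule built on a five-membered ring, and that ring holds two bonded nitrogen atoms and three carbon atoms. Of the four atoms in the new bonds, C8 bears two hydrogens, C9 bears one hydrogen, N3 bears the carbonyl carbon of the ester group, and C2 bears the sulfur of the methylsulfanyl group. Reaction energies are differences between the separate, relaxed molecules of the two sides; electronic energies in the gas phase are used throughout; the geometries come from B3LYP-D3(BJ)/def2-SVP and stay the same at both levels. The reaction energy of this step is -67.0 kcal/mol at B3LYP-D3(BJ)/def2-SVP, -57.1 kcal/mol at B3LYP-D3(BJ)/def2-TZVP: the reaction energy shifts by +9.9 kcal/mol. In this class, with 448 steps counted, the same change of level shifts the reaction energy by +9.2 kcal/mol in the median, by +8.2 kcal/mol to +10.2 kcal/mol in eight of ten; among those counted, this step lies inside that span. As to a further step of the class, the estimate of the reaction energy at B3LYP-D3(BJ)/def2-TZVP is the value at B3LYP-D3(BJ)/def2-SVP plus 9.2 kcal/mol, allowing 1.0 kcal/mol (how far that span reaches from its median); such a margin covers the move from one level to the other and says nothing of the error left at the second. Applied to this step, the rule turns -67.0 kcal/mol into -57.8 kcal/mol (plus 9.2 kcal/mol); the calculation at B3LYP-D3(BJ)/def2-TZVP has -57.1 kcal/mol; the difference, 0.7 kcal/mol, is inside the margin; without the median shift the two values lie 9.9 kcal/mol apart.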